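`C[N+:5]([CH-:7][C:8](C(F)(F)F)=[CH2:1])=[CH2:2]`

Bonds to make and break, as drawn: C2-C1 is the one bond to make, and no bond is drawn as broken. Here is the drawing: `C[N+:5]([CH-:7][C:8](C(F)(F)F)=[CH2:1])=[CH2:2]>>C[N:5]1[CH:7]=[C:8](C(F)(F)F)[CH2:1][CH2:2]1`. The step drawn here, read from left to right, is a 1,5-electrocyclisation of a C-vinyl azomethine ylide.

Reading the left side atom by atom. N5 carries a methyl group and the formal plus charge. It has a double bond to the methylene end C2 and a single bond to C7. C7 carries the formal minus charge and one hydrogen, and it is joined to C8. C8 holds the trifluoromethyl group and a double bond to the other methylene end, C1. The chain C2, N5, C7, C8, C1 closes on itself, so C2 and C1 are the ends that get joined.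

On the right side both formal charges are gone. The product is a five-membered ring. Going round it from the nitrogen: N5, C7, C8, C1, C2. N5 now has three single bonds, to the methyl group, to C7 and to C2. In the drawing, N5-C2 drops to a single bond, C8-C1 drops to a single bond, and C7-C8 rises to a double bond. No hydrogen moves: C7 keeps its one, and C1 and C2 keep two each. The trifluoromethyl group stays on C8. No atom leaves, so left and right are isomers.

Now the path itself, with the ground rules for these notes: energies are given in electronic energy at B3LYP-D3(BJ)/def2-SVP in the gas phase, unless something else is named, and a barrier is counted from the minimum at the reactant end of the path. Likewise, by bond order is meant the Wiberg bond order in the IAO basis.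

The bond to watch is C2-C1: 26% into the stretch of the path in which the bonds change, the electronic energy at B3LYP-D3(BJ)/def2-SVP in the gas phase stands at 8.8 kcal/mol above the minimum at the reactant end of the path; C2-C1 is 2.64 Å long (bond order 0.32).

Where does the transition state lie? The transition state comes at 38% of the stretch of the path in which the bonds change. How high is that saddle point? It carries a barrier in electronic energy above the minimum at the reactant end of the path at B3LYP-D3(BJ)/def2-SVP in the gas phase that comes to 9.8 kcal/mol. Beside it stands a barrier in electronic energy above the minimum at the reactant end of the path at ωB97M-V/def2-TZVP//B3LYP-D3(BJ)/def2-SVP in the gas phase that comes to 9.2 kcal/mol.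

How far has the bond change come at the transition state? Judged by how far the bond change has come at the transition state, 32% (under 40% early, over 60% late), the transition state is early; the per cent of the stretch says where it lies on the way, which is another measure. The path has a single stage.

Where along the stretch does C2-C1 reach the midpoint of its change? C2-C1 reaches half of its change at 51% of the stretch of the path in which the bonds change.

Back to C2-C1: 97% into the stretch of the path in which the bonds change, the electronic energy at B3LYP-D3(BJ)/def2-SVP in the gas phase stands at 25.8 kcal/mol below the minimum at the reactant end of the path; C2-C1 is 1.75 Å long (bond order 0.96).

At 97% of that stretch the path is not yet at its end: the energy there lies 15.3 kcal/mol above the minimum at the product end of the path. The calculation gives a reaction energy in electronic energy between the minima at the two ends of the path at B3LYP-D3(BJ)/def2-SVP in the gas phase that comes to -41.1 kcal/mol.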